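A sulfonyl group, a methoxymethyl group and a methyl group sit on or next to the reacting atoms of the step drawn as `COC[C:3]1=[CH:1][CH2:2][S:9](=O)(=O)[C@H:5]1C>>COC/[C:3]([CH:1]=[CH2:2])=[CH:5]\C.O=[S:9]=O`. The step drawn here, read from left to right, is a cheletropic loss of sulfur dioxide from a 3-sulfolene to a diene. The reactant is a five-membered ring of four carbons and one sulfur, and that sulfur carries two oxygens as a sulfonyl group. Within the ring, S9 is bonded to the methylene carbon C2 and to C5, which bears one hydrogen and the methyl group and is the stereocentre of the molecule. C3 bears the methoxymethyl group and is joined to C5, and the ring's double bond links C3 to C1, a carbon with one hydrogen that is joined to C2. The product side holds two separate molecules: an open-chain diene and sulfur dioxide, which contains S9 and its two oxygens. C2-S9 and C5-S9 are gone. C2-C1 rises to a double bond, C3-C5 rises to a double bond, and C1-C3 drops to a single bond. In the diene, C2 is the terminal methylene end, and the drawing places the methyl group on C5 cis to the methoxymethyl group on C3 across the C3-C5 double bond. Reaction energies are differences between the separate, relaxed molecules of the two sides; all energies are electronic energies in the gas phase; one set of geometries, optimised at B3LYP-D3(BJ)/def2-SVP, serves both levels. This step's reaction energy is 19.6 kcal/mol at M06-2X/def2-TZVP and 20.3 kcal/mol at ωB97M-V/def2-TZVP: the reaction energy shifts by +0.7 kcal/mol. In this class, with 493 steps counted, the median shift is +0.8 kcal/mol, with eight of ten between +0.4 kcal/mol and +1.5 kcal/mol; this step, one of those counted, lies inside that span. For a further step in this class, the estimate of the reaction energy at ωB97M-V/def2-TZVP is the value at M06-2X/def2-TZVP plus 0.8 kcal/mol; 0.7 kcal/mol is the margin, as far as that span reaches from the median; that margin is on the change of level alone. Applied to this step, the rule turns 19.6 kcal/mol into 20.4 kcal/mol (plus 0.8 kcal/mol); the calculation at ωB97M-V/def2-TZVP has 20.3 kcal/mol, a gap of 0.1 kcal/mol, inside the margin.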